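`CC#C[C@@H]1[NH:5][CH2:7]1`

Three atoms make up the ring in which the bonds change at the saddle point: N5, C7 and H7. What has to be known about them? The reactant `CC#C[C@@H]1[NH:5][CH2:7]1` carries H7 on the ring carbon C7, and C7 is joined directly to N5. In the product `CC#C[C@@H]1[NH2+:5][CH-:7]1` the same hydrogen sits on N5. So C7-H7 breaks and N5-H7 forms, and the hydrogen passes from one atom to its direct neighbour. As drawn, the product bears a formal positive charge on N5 and a formal negative charge on C7, while the reactant has no formal charge at all. The propynyl group on the other ring carbon is drawn the same on both sides.

How high is the barrier of such a shift, and how much does the answer depend on the level that is asked? Before any energy can be quoted, its convention must be fixed: the level is B3LYP-D3(BJ)/def2-SVP in the gas phase and the energies are given in electronic energy, unless something else is named; a barrier is counted from the minimum at the reactant end of the path. The saddle point and the minima on both sides were optimised at that level, and every other level is a single point on those geometries.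

What happens to the barrier when the dispersion term is left out of the energy? By the calculation, set against B3LYP-D3(BJ)/def2-SVP, B3LYP/def2-SVP//B3LYP-D3(BJ)/def2-SVP moves the barrier, counted from the minimum at the reactant end of the path, by 0.3 kcal/mol, which counts as about the same, both in electronic energy in the gas phase.

And what does the third level do? Here set against B3LYP-D3(BJ)/def2-SVP, ωB97M-V/def2-TZVP//B3LYP-D3(BJ)/def2-SVP lowers the barrier, counted from the minimum at the reactant end of the path, by 2.1 kcal/mol, both in electronic energy in the gas phase.

With the shifts known, which numbers stand behind them? The calculation gives a 78.4 kcal/mol barrier in electronic energy above the minimum at the reactant end of the path at B3LYP-D3(BJ)/def2-SVP in the gas phase. Next comes a 78.7 kcal/mol barrier in electronic energy above the minimum at the reactant end of the path at B3LYP/def2-SVP//B3LYP-D3(BJ)/def2-SVP in the gas phase. The third level gives a 76.3 kcal/mol barrier in electronic energy above the minimum at the reactant end of the path at ωB97M-V/def2-TZVP//B3LYP-D3(BJ)/def2-SVP in the gas phase.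

What of the energy between the two minima? At the geometry's own level the calculation gives a reaction energy in electronic energy between the minima at the two ends of the path at B3LYP-D3(BJ)/def2-SVP in the gas phase that comes to 54.7 kcal/mol. The second level yields a reaction energy in electronic energy between the minima at the two ends of the path at B3LYP/def2-SVP//B3LYP-D3(BJ)/def2-SVP in the gas phase that comes to 55.0 kcal/mol. The third yields a reaction energy in electronic energy between the minima at the two ends of the path at ωB97M-V/def2-TZVP//B3LYP-D3(BJ)/def2-SVP in the gas phase that comes to 52.8 kcal/mol.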